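`O=[C:2]1[O:1][CH2:5][C@H:7]1c1ccccn1>>O=[C:2]=[O:1].c1ccc([CH:7]=[CH2:5])nc1`

`O=[C:2]1[O:1][CH2:5][C@H:7]1C(F)(F)F>>O=[C:2]=[O:1].FC(F)(F)[CH:7]=[CH2:5]`

Taken from left to right as drawn, the one reaction is a loss of carbon dioxide from a beta-lactone ([2+2] cycloreversion to an alkene) and so is the other.

Both the 2-pyridyl member and the trifluoromethyl member have one molecule on the left-hand side and two on the right-hand side. Each left-hand side is a four-membered ring of three carbons and one oxygen, with a carbonyl oxygen on one ring carbon. Each right-hand side consists of carbon dioxide and an alkene. In the ring, C2 is the carbonyl carbon, bonded to O1 and to C7; O1 is bonded to C5, a methylene carbon, and C5 is bonded to C7, which carries one hydrogen and the varied group. Two ring bonds are gone on the right-hand side: C7-C2 breaks and C5-O1 breaks. The right-hand side has two double bonds that the left-hand side has not: C7-C5 rises to a double bond in the alkene, and O1-C2 rises to a double bond in carbon dioxide. In the 2-pyridyl member the changed group is a 2-pyridyl ring, bonded to C7 through the ring carbon next to the ring nitrogen; in the trifluoromethyl member it is a trifluoromethyl group, bonded to C7 through its carbon. On each side this group sits on C7, an atom whose bonds change: in the ring on the left-hand side, on the alkene on the right-hand side.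

The reaction energies compared are electronic ones, for the gas phase; the four numbers rest on the structures optimised at B3LYP-D3(BJ)/def2-SVP; both reaction energies are defined alike: the difference between the separate, relaxed molecules of the two sides, with the left-hand side subtracted; reaction energies are ranked with their signs, the more negative being the lower, and not ranked at 1.0 kcal/mol or less apart. The reaction energies at B3LYP/def2-SVP are -16.7 kcal/mol (the 2-pyridyl member) and -14.9 kcal/mol (the trifluoromethyl member); the difference comes to 1.8 kcal/mol, and the lower value belongs to the 2-pyridyl member. For the reaction energy at B3LYP-D3(BJ)/def2-SVP the calculation returns -13.0 kcal/mol for the 2-pyridyl member and -11.6 kcal/mol for the trifluoromethyl member; the 2-pyridyl member's reaction energy is the lower of the two, by 1.4 kcal/mol. The trifluoromethyl member's reaction energy less the 2-pyridyl member's equals the energy of an exchange on paper, in which the trifluoromethyl member's reaction runs forwards and the 2-pyridyl member's backwards. On going from B3LYP/def2-SVP to B3LYP-D3(BJ)/def2-SVP the reaction energy of the 2-pyridyl member shifts by +3.7 kcal/mol, the one of the trifluoromethyl member by +3.3 kcal/mol; the difference reads +1.8 kcal/mol at B3LYP/def2-SVP and +1.4 kcal/mol at B3LYP-D3(BJ)/def2-SVP and so changes by 0.4 kcal/mol. In this class, where 196 pairs of 106 reactions are counted, a pair's difference changes by a median of 0.2 kcal/mol, against 4.1 kcal/mol for a reaction energy alone, both as sizes; in eight pairs out of ten the change is 0.6 kcal/mol or less; for the 140 pairs that can be ranked at B3LYP/def2-SVP, the ranking at B3LYP-D3(BJ)/def2-SVP is the same in 138, reversed in none and too close to call in 2; this pair is part of that count. If a further pair from the class is to be judged, the difference at B3LYP-D3(BJ)/def2-SVP can be put equal to the one at B3LYP/def2-SVP, a rule that is off by 0.6 kcal/mol or less eight times out of ten; of the 140 ranked pairs the ranking survives in 138; single reaction energies are shifted at least twice as much, 4.1 kcal/mol against 0.2 kcal/mol in the median; agreement between the two settings is counted; the accuracy of either level is a separate matter. This pair: a change of 0.4 kcal/mol in the difference, within the 0.6 kcal/mol that covers eight pairs in ten; the ranking is the same both times: the 2-pyridyl member lies lower at B3LYP/def2-SVP and at B3LYP-D3(BJ)/def2-SVP.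

How often such an estimate holds was counted on some computed cases of the class; for further cases it may hold less often.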